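At the reactant end of the path, every bond stands as drawn on the left of this scheme: `[BH3-:8][NH3+:3].CC(C)(OC(F)(F)F)[CH:1]=[O:4]>>[BH2:8][NH2:3].CC(C)(OC(F)(F)F)[CH2:1][OH:4]`. The left side holds `[BH3-:8][NH3+:3]`, in which boron B8 carries H8, nitrogen N3 carries H3, and B8 and N3 are joined to each other. As drawn, B8 bears a formal negative charge and N3 a formal positive one. Its partner is `CC(C)([CH:1]=[O:4])OC(F)(F)F`, an aldehyde in which C1 is doubly bonded to O4; C1 is attached to a carbon that also bears two methyl groups and a trifluoromethoxy group. The right side pairs `[BH2:8][NH2:3]`, with B8 and N3 formally neutral, with `CC(C)([CH2:1][OH:4])OC(F)(F)F`, in which C1 carries the former H8 and O4 carries the former H3.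

The step drawn here, read from left to right, is a transfer of two hydrogens from an amine borane to a carbonyl group.

The drawing alone fixes the bookkeeping. Two bonds form, H8-C1 and H3-O4, and two break, B8-H8 and H3-N3. C1-O4 drops to a single bond. B8 and N3 stay bonded to each other and give up one hydrogen each. What the drawing leaves open concerns the energy along this change and the course of the individual bonds.

What follows is electronic energy at B3LYP-D3(BJ)/def2-SVP in the gas phase wherever nothing else is named, with each barrier counted from the complex of the two partners. Throughout, by bond order is meant the Wiberg bond order in the IAO basis.

The atoms to watch are H8, on its way from B8 to C1, and H3, on its way from N3 to O4. 1% into the stretch of the path in which the bonds change, the electronic energy at B3LYP-D3(BJ)/def2-SVP in the gas phase stands at 3.6 kcal/mol above the complex of the two partners; H3-O4 is 1.77 Å long (bond order 0.08), H8-C1 is 2.01 Å long (0.07), H3-N3 is 1.04 Å long (0.82), B8-H8 is 1.23 Å long (0.88).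

How high is the transition state? The calculation gives a barrier of 6.6 kcal/mol in electronic energy above the complex of the two partners at B3LYP-D3(BJ)/def2-SVP in the gas phase. Beside it stands a barrier of 10.1 kcal/mol in electronic energy above the complex of the two partners at ωB97M-V/def2-TZVP//B3LYP-D3(BJ)/def2-SVP in the gas phase.

H3 moves from N3 to O4, and each of these two bonds has its own course along the path. Do H3-N3 and H3-O4 change together or one after the other? Along the path H3-O4 and H3-N3 change together.

H8 makes the corresponding passage from B8 to C1. How do B8-H8 and H8-C1 stand relative to each other at the transition state? B8-H8 and H8-C1 are about equally far along at the transition state. Along the path the bonds change in one stage.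

How far have the four bonds come at the transition state? The four forming and breaking bonds have made 33% of their change in bond order at the transition state, on average: by that measure (under 40% early, over 60% late) it is early; where it lies on the way, in per cent of the stretch, is another measure. And where on the way does the transition state lie? The transition state lies at 42% of the stretch of the path in which the bonds change.

The atoms to read there are again H8 and H3, each now with its two bonds in view. 42% into the stretch of the path in which the bonds change, the electronic energy at B3LYP-D3(BJ)/def2-SVP in the gas phase stands at 6.6 kcal/mol above the complex of the two partners; H3-O4 is 1.43 Å long (bond order 0.24), H8-C1 is 1.43 Å long (0.38), H3-N3 is 1.11 Å long (0.65), B8-H8 is 1.35 Å long (0.55).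

At 42% of that stretch the path is not yet at its end: the energy there lies 26.3 kcal/mol above the minimum at the product end of the path. The step has a reaction energy in electronic energy between the minima at the two ends of the path at B3LYP-D3(BJ)/def2-SVP in the gas phase that comes to -19.7 kcal/mol.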